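Seeing the two structures, the forecaster thought of a carbamoyl group shifting within one molecule. The drawn change is plain to read. In the reactant `C/[N:7]=[N:4]/[CH2:6][C:1](N)=O` the carbonyl carbon C1 is bonded to the methylene carbon C6, and N4 and N7 share a double bond. In the product `C[N:7]([N:4]=[CH2:6])[C:1](N)=O` the carbonyl carbon is bonded to the methyl-bearing nitrogen. So C6-C1 breaks and C1-N7 forms. C6-N4 rises to a double bond, and N4-N7 drops to a single bond. The four reacting atoms form a ring of four at the saddle point.

The forecaster reasoned that the lone pair on N7 could reach the carbonyl carbon as a nucleophile while the carbon-carbon bond stretched. It thought that the carbonyl group would help by accepting the incoming pair, and that the amino group on the carbonyl carbon could feed the positive character building there. Against this, the forecaster argued that a carbon-carbon single bond to a saturated methylene would have to break inside a small ring. It judged that the departing methylene carbon would find only weak support from the neighbouring nitrogen as a budding anion. The barrier was therefore expected to be high, even though the forecaster held that the product should be the more stable side.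

For the geometry, both partial bonds were expected to be long. The forecaster reasoned that the forming bond should be the shorter of the two, since it thought carbon-nitrogen bonds inherently shorter than carbon-carbon ones. It pictured the breaking about evenly divided between the two sides and the nitrogen-nitrogen bond only partly lengthened, so it guessed a central transition state.

Now the calculation, geometry first. The saddle point shows 1.64 Å for C1-N7 and 2.00 Å for C6-C1 at the transition state. A word on definitions: the bond orders are of Wiberg's kind, in the IAO basis and the charges are IAO charges, at B3LYP-D3(BJ)/def2-SVP on the data set's geometries. The calculation gives a C1-N7 bond order of 0.67 at the transition state and a C6-C1 bond order of 0.47. On how far each has changed: C1-N7 stands at 61% of its change in bond order, and C6-C1 stands at 50% of its change in bond order. For the pair, the two forming and breaking bonds have made 56% of their change in bond order on average. The two ring bonds that stay bonded carry a C6-N4 bond order of 1.18 and an N4-N7 bond order of 1.69. The calculation also puts a charge of 0.43 e on C1 and a charge of -0.36 e on C6.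

Next the energies, and a convention for them: unless something else is named, an energy here is an electronic energy at B3LYP-D3/TZVP in the gas phase, and a barrier is counted from the reactant as the data set optimised it on its own. The energies are the RGD1 data set's own, at B3LYP-D3/TZVP; the set assigned the saddle point to this reaction with a trained classifier and reports no path followed from it at a DFT level; bond orders and charges are ours, at B3LYP-D3(BJ)/def2-SVP on the data set's geometries. For the forward step the calculation gives a barrier of 59.0 kcal/mol in electronic energy at B3LYP-D3/TZVP in the gas phase (above the reactant as the data set optimised it on its own). Between the two sides it gives a reaction energy of -9.7 kcal/mol in electronic energy at B3LYP-D3/TZVP in the gas phase (between the molecules of the two sides, each as the data set optimised it on its own). For the way back it gives a 68.7 kcal/mol reverse barrier in electronic energy at B3LYP-D3/TZVP in the gas phase (above the product as the data set optimised it on its own).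

That leaves the verdicts, item by item. On the height of the climb: the blind forecast of 42.0 kcal/mol for the barrier in electronic energy at B3LYP-D3/TZVP in the gas phase (above the reactant as the data set optimised it on its own) came out 17.0 kcal/mol too low. On the new bond to nitrogen: the blind forecast of 1.85 Å for C1-N7 at the transition state came out 0.21 Å too long. On the carbon-carbon bond: the forecast of 2.05 Å for C6-C1 came out 0.05 Å too long, which counts as a hit. On where the saddle point sits: the blind forecast that the transition state would be central holds: this is a central transition state.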